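Which alkyne carbon ends up on oxygen when `CC(C)/[CH:2]=[S+:9]/[O-:4]` adds across `c1cncc(C[C:1]#[CH:3])c1`?

Start with what is drawn. The sulfur compound has an isopropyl group on C2, and C2 is double-bonded to S9, which in turn is bonded to O4, with a plus on S9 and a minus on O4. The alkyne is terminal: C3 carries the hydrogen, and C1 carries the methylene link to the pyridine ring. C2 and O4 are the two atoms of the sulfur compound that take new bonds. S9 stays between them, and the ring that closes has five members: C2, S9, O4, C1 and C3. In either product C2-S9 drops to a single bond, and C1-C3 is drawn as a double bond. The alkyne has two different ends, and the two molecules can meet in two ways.

One way is `CC(C)/[CH:2]=[S+:9]/[O-:4].c1cncc(C[C:1]#[CH:3])c1>>CC(C)[C@H:2]1[S:9][O:4][CH:3]=[C:1]1Cc1cccnc1`. Here C2-C1 forms and O4-C3 forms, the substituted carbon lands on C2, and the product is `CC(C)[C@H]1SOC=C1Cc1cccnc1`. Call this the substituted carbon at carbon path. The other way is `CC(C)/[CH:2]=[S+:9]/[O-:4].c1cncc(C[C:1]#[CH:3])c1>>CC(C)[C@@H:2]1[S:9][O:4][C:1](Cc2cccnc2)=[CH:3]1`. Here C2-C3 forms and O4-C1 forms, the substituted carbon lands on O4, and the product is `CC(C)[C@H:2]1[CH:3]=[C:1](Cc2cccnc2)[O:4][S:9]1`. Call this the substituted carbon at oxygen path. In one product the methylene link stands on the ring carbon next to C2, in the other on the ring carbon next to O4.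

For anyone planning with this pair, three things are open. How far have the new bonds come at each transition state? How high is each barrier? And in what do the two transition states differ at the atoms that react?

Before the structures are compared: by bond order is meant the Wiberg bond order in the IAO basis, by charge the IAO charge, at B3LYP-D3(BJ)/def2-SVP. On each path the reacting atoms form a ring of five atoms at the transition state, and the transition state is early in both paths. Take the substituted carbon at carbon path. Its optimised structure has 2.28 Å for C2-C1 and 2.08 Å for O4-C3 at the transition state of the substituted carbon at carbon path. C2-C1 and O4-C3 are about equally far along at the transition state of the substituted carbon at carbon path. The rival structure has 2.15 Å for C2-C3 and 2.28 Å for O4-C1 at the transition state of the substituted carbon at oxygen path.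

With both structures in hand, the next question is the height of each barrier. The energies here keep to one convention: barriers are counted from the separated molecules; unless something else is named they are given in electronic energy, in the gas phase, at ωB97M-V/def2-TZVP//B3LYP-D3(BJ)/def2-SVP. From the substituted carbon at oxygen path to the substituted carbon at carbon path the barrier in electronic energy above the separated molecules at ωB97M-V/def2-TZVP//B3LYP-D3(BJ)/def2-SVP in the gas phase goes up by 1.6 kcal/mol, from 20.1 kcal/mol to 21.7 kcal/mol. On the fork itself, the substituted carbon at oxygen path is favoured over the substituted carbon at carbon path, of the paths computed. A second pair of barriers stands beside these: the barrier in electronic energy above the separated molecules at B3LYP-D3(BJ)/def2-SVP in the gas phase on the substituted carbon at oxygen path, 9.7 kcal/mol, and that on the substituted carbon at carbon path, 10.6 kcal/mol, are about the same. The products have their own comparison: the reaction energy in electronic energy between the separate, relaxed molecules of the two sides at ωB97M-V/def2-TZVP//B3LYP-D3(BJ)/def2-SVP in the gas phase on the substituted carbon at carbon path, -53.8 kcal/mol, is higher than that on the substituted carbon at oxygen path, -55.6 kcal/mol.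

Now the atoms that react, one at a time. C2 takes a new bond to an alkyne carbon on each path. At this atom, the charge on C2 at the transition state of the substituted carbon at oxygen path, -0.26 e, and that at the transition state of the substituted carbon at carbon path, -0.27 e, are about the same. The alkyne carbons swap roles between the paths: C1 goes to C2 on one and to O4 on the other, and C3 does the reverse. The two carry -0.09 e on C1 at the transition state of the substituted carbon at carbon path and -0.13 e on C3. Their counterparts are 0.06 e on C1 at the transition state of the substituted carbon at oxygen path and -0.26 e on C3. O4 takes the other new bond on both paths, and it bears the minus sign as drawn. The charge on O4 at the transition state of the substituted carbon at oxygen path, -0.74 e, is more negative than that at the transition state of the substituted carbon at carbon path, -0.69 e. Does the charge on O4 go along with the barrier here? In this pair the lower barrier in electronic energy above the separated molecules at ωB97M-V/def2-TZVP//B3LYP-D3(BJ)/def2-SVP in the gas phase goes with the more negative charge on O4 at the transition state.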